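I start at the reactant end, with every bond still as drawn. The molecule is `O=[N+]([O-])[c:9]1[cH:4][cH:8][c:12]([O:2][CH2:10][CH:13]=[CH2:3])[cH:1][cH:11]1`. A benzene ring carries a nitro group on C9. Across the ring, C12 carries the oxygen O2. O2 holds an allyl chain: the methylene C10, then C13, then the terminal methylene C3. Next to C12 in the ring is C8, which bears a hydrogen.

The product is `O=[N+]([O-])[C:9]1=[CH:4][C@@H:8]([CH2:3][CH:13]=[CH2:10])[C:12](=[O:2])[CH:1]=[CH:11]1`. I compare the two drawings atom by atom. C8-C3 forms. O2-C10 breaks. C12-O2 rises to a double bond, so the ether oxygen ends as a ketone oxygen. In the chain, C10-C13 rises to a double bond and C13-C3 drops to a single bond. The allyl group has turned end for end: it was held by C10, and it is now held by C3. In the ring, C8 becomes a saturated carbon with a hydrogen and the allyl group on it.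

I count the atoms that take part: O2, C10, C13, C3, C8, C12. That is six, and they close a ring at the transition state. The calculation gives this ring a chair shape.

Now my questions. Where on the path does the transition state lie? How high is it? Does the old bond to oxygen go while the new carbon-carbon bond comes, or does one of them run in front? And where does the energy stand once the bonds have finished changing?

I fix the conventions and then move. On energies: unless something else is named, an energy here is an electronic energy at B3LYP-D3(BJ)/def2-SVP in the gas phase, and a barrier is counted from the minimum at the reactant end of the path. On bonds: by bond order is meant the Wiberg bond order in the IAO basis, by charge the IAO charge.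

I walk out along the path and stop in the middle of the stretch. I look at the two ends of the allyl chain, C10 on the oxygen side and C3 on the ring side. The calculation finds that at 51% of the stretch of the path in which the bonds change the electronic energy at B3LYP-D3(BJ)/def2-SVP in the gas phase is 34.9 kcal/mol above the minimum at the reactant end of the path, with C8-C3 at 2.26 Å (bond order 0.32), O2-C10 at 2.13 Å (0.30).

Where is the top from here? According to the calculation, the transition state lies at 55% of the stretch of the path in which the bonds change. I take that as settled and ask for the height. For the climb the calculation gives a barrier of 35.0 kcal/mol in electronic energy above the minimum at the reactant end of the path at B3LYP-D3(BJ)/def2-SVP in the gas phase. A second energy on the same geometry gives a barrier of 40.9 kcal/mol in electronic energy above the minimum at the reactant end of the path at ωB97M-V/def2-TZVP//B3LYP-D3(BJ)/def2-SVP in the gas phase.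

I go on past the top, to the end of the stretch. There I look at the same two contacts again, and at what is left of the link between oxygen and chain. The calculation finds that at 100% of the stretch of the path in which the bonds change the electronic energy at B3LYP-D3(BJ)/def2-SVP in the gas phase is 21.1 kcal/mol above the minimum at the reactant end of the path, with C8-C3 at 1.64 Å (bond order 0.87), O2-C10 at 2.55 Å (0.03).

One question is still open, the one on sequence. The calculation follows both bonds over the whole stretch and finds that along the path C8-C3 lags behind O2-C10.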